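We start with the groups on the reacting atoms, in the step as drawn: `CS[c:3]1o[cH:1][cH:5][cH:4]1.FC(F)[CH:6]=[O:9]>>CS[C@@:3]12O[C@@H:1]([CH:5]=[CH:4]1)[C@@H:6](C(F)F)[O:9]2`. C3 carries the methylthio group and stands next to the ring oxygen. C1 stands on the other side of that oxygen and carries a hydrogen. C6 is the aldehyde carbon, O9 is its oxygen, and the difluoromethyl group is attached to C6.

As drawn, from left to right, this step is a hetero-Diels-Alder reaction of a diene with a heterodienophile.

Two bonds form: C1-C6 and C3-O9. C6-O9 drops to a single bond, and C5-C4 rises to a double bond. C1-C5 and C4-C3 drop to single bonds. The saddle point we are following is endo with respect to the difluoromethyl group, and its reacting atoms form a ring of six atoms.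

What could we say at the board with no calculation at all? The forecaster reasoned that the methylthio group would raise the diene orbital and that the difluoromethyl group would make C6 a better electrophile. One would expect a barrier lower than for a plain furan with an unactivated aldehyde. The forecaster also reasoned that the furan ring would resist giving up its stabilised pi system and that a carbonyl would be a reluctant dienophile. For the overall energy, the forecaster reasoned that two new sigma bonds would have to pay for two lost pi bonds and for the furan ring's stabilisation. It expected the strong carbon-oxygen pi bond to leave a mild net gain.

Now we need a convention for the energies: unless something else is named, barriers are counted from the separated molecules and given in electronic energy, in the gas phase, at ωB97M-V/def2-TZVP//B3LYP-D3(BJ)/def2-SVP. How high is the saddle point? The climb comes out as a barrier of 12.8 kcal/mol in electronic energy above the separated molecules at ωB97M-V/def2-TZVP//B3LYP-D3(BJ)/def2-SVP in the gas phase. The blind forecast of 22.0 kcal/mol for the barrier in electronic energy above the separated molecules at ωB97M-V/def2-TZVP//B3LYP-D3(BJ)/def2-SVP in the gas phase turned out 9.2 kcal/mol too high.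

Next we ask where the count begins. We move the zero, and the calculation has a barrier of 17.5 kcal/mol in electronic energy above the complex of the two partners at ωB97M-V/def2-TZVP//B3LYP-D3(BJ)/def2-SVP in the gas phase. Counted from the complex of the two partners the barrier in electronic energy at B3LYP-D3(BJ)/def2-SVP in the gas phase is 8.1 kcal/mol higher than counted from the separated molecules. Keep basis-set superposition in mind: with a double-zeta basis, partners that sit close use each other's basis functions, so the complex and the saddle point both come out a few kcal/mol too low relative to the separated molecules.

Now we hold the structures still and change the method. One set of structures, the saddle point and the minima on both sides as optimised at B3LYP-D3(BJ)/def2-SVP, gives a barrier in electronic energy above the separated molecules in the gas phase of 9.7 kcal/mol at B3LYP-D3(BJ)/def2-SVP, 9.0 kcal/mol at B3LYP-D3(BJ)/6-31G(d), 10.1 kcal/mol at M06-2X/6-31G(d), 16.0 kcal/mol at ωB97X-D/def2-TZVP and 12.8 kcal/mol at ωB97M-V/def2-TZVP. We can take these against the geometry's own level, one at a time. For the small-basis hybrid, from B3LYP-D3(BJ)/def2-SVP to B3LYP-D3(BJ)/6-31G(d)//B3LYP-D3(BJ)/def2-SVP the barrier, counted from the separated molecules, moves by 0.7 kcal/mol: the two values count as about the same; both barriers are in electronic energy in the gas phase. From B3LYP-D3(BJ)/def2-SVP to M06-2X/6-31G(d)//B3LYP-D3(BJ)/def2-SVP the barrier, counted from the separated molecules, moves by 0.4 kcal/mol: the two values count as about the same; both barriers are in electronic energy in the gas phase. From B3LYP-D3(BJ)/def2-SVP to ωB97X-D/def2-TZVP//B3LYP-D3(BJ)/def2-SVP the barrier, counted from the separated molecules, rises by 6.3 kcal/mol; both barriers are in electronic energy in the gas phase.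

Last, we ask what the surroundings of the molecules do to the saddle point. At B3LYP-D3(BJ)/def2-SVP, in electronic energy, a conductor-like polarizable continuum model of acetonitrile in place of the gas phase moves the barrier, counted from the separated molecules, by 0.4 kcal/mol: the two values count as about the same. At B3LYP-D3(BJ)/def2-SVP, in electronic energy, the SMD (solvation model based on density) continuum model of acetonitrile in place of the gas phase moves the barrier, counted from the separated molecules, by 0.6 kcal/mol: the two values count as about the same. A second pair comes next. At B3LYP-D3(BJ)/def2-SVP, in electronic energy, a conductor-like polarizable continuum model of toluene in place of the gas phase moves the barrier, counted from the separated molecules, by 0.2 kcal/mol: the two values count as about the same. At B3LYP-D3(BJ)/def2-SVP, in electronic energy, the SMD (solvation model based on density) continuum model of toluene in place of the gas phase moves the barrier, counted from the separated molecules, by 0.2 kcal/mol: the two values count as about the same.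

Where does the step lead? We find a reaction energy of -5.3 kcal/mol in electronic energy between the separate, relaxed molecules of the two sides at ωB97M-V/def2-TZVP//B3LYP-D3(BJ)/def2-SVP in the gas phase. The blind forecast of -7.0 kcal/mol for the reaction energy in electronic energy between the separate, relaxed molecules of the two sides at ωB97M-V/def2-TZVP//B3LYP-D3(BJ)/def2-SVP in the gas phase turned out 1.7 kcal/mol too low, which counts as a hit. The path itself has a reaction energy of -0.5 kcal/mol in electronic energy between the minima at the two ends of the path at ωB97M-V/def2-TZVP//B3LYP-D3(BJ)/def2-SVP in the gas phase. The geometry's own method gives a reaction energy of 6.6 kcal/mol in electronic energy between the minima at the two ends of the path at B3LYP-D3(BJ)/def2-SVP in the gas phase.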